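`C[C:4](=O)[C:3](N)(O)[C:2](N)=[O:6]`

Four atoms make up the ring in which the bonds change at the saddle point: C4, C3, C2 and O6. In the reactant `C[C:4](=O)[C:3](N)(O)[C:2](N)=[O:6]` the acetyl carbon C4 is bonded to C3, the carbon that carries an amino group and a hydroxyl group. C3 is bonded in turn to C2, the carbon of the amide group, and C2 is double-bonded to O6.

What has to happen to reach `C[C:4](=O)[O:6]/[C:2](N)=[C:3](\N)O`? C4-O6 forms and C4-C3 breaks, so the acetyl group moves from carbon to oxygen. C2-C3 rises to a double bond. C2-O6 drops to a single bond. All four changes belong to the same step, `C[C:4](=O)[C:3](N)(O)[C:2](N)=[O:6]>>C[C:4](=O)[O:6]/[C:2](N)=[C:3](\N)O`.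

At which level were the structures found? The saddle point and the minima on both sides of it were optimised at B3LYP-D3(BJ)/def2-SVP in the gas phase. Every other level enters as a single point on those structures.

Two questions are open. How high is the barrier for this acetyl shift at the level of the geometries? How many kcal/mol does that number move when the level changes?

A convention comes before any energy: unless something else is named, an energy here is an electronic energy at B3LYP-D3(BJ)/def2-SVP in the gas phase, and a barrier is counted from the minimum at the reactant end of the path.

How high is the climb at each level? In the calculation, the barrier in electronic energy above the minimum at the reactant end of the path in the gas phase, always with the saddle point and the minima on both sides as optimised at B3LYP-D3(BJ)/def2-SVP, comes to 57.6 kcal/mol at B3LYP-D3(BJ)/def2-SVP, 57.4 kcal/mol at B3LYP/def2-SVP and 59.6 kcal/mol at M06-2X/def2-TZVP.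

And the reaction energies between the two minima? At the level of the optimisation the step has a reaction energy in electronic energy between the minima at the two ends of the path at B3LYP-D3(BJ)/def2-SVP in the gas phase that comes to 16.9 kcal/mol. The next level yields a reaction energy in electronic energy between the minima at the two ends of the path at B3LYP/def2-SVP//B3LYP-D3(BJ)/def2-SVP in the gas phase that comes to 14.6 kcal/mol. The third level in the series gives a reaction energy in electronic energy between the minima at the two ends of the path at M06-2X/def2-TZVP//B3LYP-D3(BJ)/def2-SVP in the gas phase that comes to 14.6 kcal/mol.

What remains is the shift of the barrier against the level of the geometries, in the same order of levels. For the first change, going from B3LYP-D3(BJ)/def2-SVP to B3LYP/def2-SVP//B3LYP-D3(BJ)/def2-SVP, in electronic energy in the gas phase, moves the barrier, counted from the minimum at the reactant end of the path, by 0.2 kcal/mol, which counts as about the same. For the second change, going from B3LYP-D3(BJ)/def2-SVP to M06-2X/def2-TZVP//B3LYP-D3(BJ)/def2-SVP, in electronic energy in the gas phase, raises the barrier, counted from the minimum at the reactant end of the path, by 2.0 kcal/mol.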